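Bonds to make and break, read off `CC(=O)[C:2](=[O:5])[C@@H:6](C)[Si:4](C)(C)C>>CC(=O)/[C:2]([O:5][Si:4](C)(C)C)=[CH:6]/C`: Si4-O5 forms and Si4-C6 breaks. As drawn, from left to right, this step is a 1,3-shift of a silyl group from carbon to oxygen.

Now the left side, slowly. The reactant is `CC(=O)[C:2](=[O:5])[C@@H:6](C)[Si:4](C)(C)C`, an open chain with two carbonyl groups on adjacent carbons, with no ring and no formal charge anywhere. C2 is the carbonyl carbon next to C6: it is double-bonded to O5 and carries an acetyl group on its other side. C6 is the one stereocentre of the molecule, and its four partners are a hydrogen, a methyl group, C2 and Si4. Si4 is the silicon of a trimethylsilyl group. O5 is a carbonyl oxygen, bonded to C2 alone.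

Worth keeping straight: C2 stands between the two ends of the shift. C6 and O5 are both bonded to it in the reactant, and Si4 starts on one of them and ends on the other.

Two further bonds change their order. C6-C2 rises to a double bond. C2-O5 drops to a single bond. Si4 keeps its three methyl groups throughout. C2 keeps its acetyl group, and the carbonyl of that acetyl group is drawn the same on both sides. C6 keeps its hydrogen and its methyl group.

The product, `C/[CH:6]=[C:2](\[O:5][Si:4](C)(C)C)C(C)=O`, is new in two places: O5 now bears the trimethylsilyl group, and C6 is now an alkene carbon, drawn with its methyl group cis to O5.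

Both barriers are electronic energies in the gas phase, counted from the reactant at its lowest located minimum, on geometries from B3LYP-D3(BJ)/def2-SVP. At M06-2X/def2-TZVP this step's barrier is 40.9 kcal/mol, at ωB97M-V/def2-TZVP 40.2 kcal/mol: a move by -0.7 kcal/mol. The class's own record, 83 steps computed alike: a median move of -0.6 kcal/mol, eight of ten from -0.9 kcal/mol to -0.4 kcal/mol: this step lies inside that span. A next step of this class computed alike: its barrier at M06-2X/def2-TZVP plus the class's median, give or take 0.3 kcal/mol, is what to expect at ωB97M-V/def2-TZVP: it held in eight of ten or more of these steps. On this step itself 40.9 kcal/mol with the median added gives 40.3 kcal/mol, 0.1 kcal/mol from the 40.2 kcal/mol at ωB97M-V/def2-TZVP: within that allowance; taken as it is, the barrier at M06-2X/def2-TZVP misses that at ωB97M-V/def2-TZVP by 0.7 kcal/mol; this step is one of the 83 steps counted.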